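`C/[N:4]=[C:6](C1CC1)/[CH:1]=[C:2](/C)[O:3][C:8](C)=O>>C[N:4](/[C:6](C1CC1)=[CH:1]\[C:2](C)=[O:3])[C:8](C)=O`

`C/[N:4]=[CH:6]/[CH:1]=[C:2](/C)[O:3][C:8](C)=O>>C[N:4](/[CH:6]=[CH:1]\[C:2](C)=[O:3])[C:8](C)=O`

One class holds both reactions shown: taken from left to right as drawn, either one is a 1,5-shift of an acyl group from oxygen to nitrogen.

The single change between the two structures is the group on C6: the cyclopropyl member carries a cyclopropyl group there, the hydrogen member a hydrogen atom. On the left-hand side of each reaction stands an open chain. In it N4, bearing a methyl group, is double-bonded to C6, C6 is singly bonded to C1, C1 is double-bonded to C2, and C2 holds O3, the oxygen to which the acetyl carbon C8 is attached. On the right-hand side the acetyl group stands on N4, and C2 is a ketone carbon. In both reactions N4-C8 forms and O3-C8 breaks. C6-C1 rises to a double bond, and C2-O3 rises to a double bond. N4-C6 drops to a single bond, and C1-C2 drops to a single bond. The varied group stands on C6 on both sides of each reaction. C6 is itself an atom whose bonds change, in N4-C6 and C6-C1, and it is next to N4, the atom that holds the new bond to C8.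

Both reaction energies are defined alike: the difference between the reactant and the product, each at its lowest located minimum, with the left-hand side subtracted; reactants and products keep the structures optimised at B3LYP-D3(BJ)/def2-SVP, at whichever level their energy is computed; the four reaction energies are electronic energies, computed for the gas phase; a difference of 1.0 kcal/mol or less is too close to call; above that, the lower reaction energy is the more negative or less positive one.

At B3LYP-D3(BJ)/def2-SVP the reaction energy of the cyclopropyl member is -12.9 kcal/mol and that of the hydrogen member -9.5 kcal/mol: a difference of 3.4 kcal/mol, and the cyclopropyl member lies lower.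

Taken at B3LYP-D3(BJ)/def2-TZVP, the reaction energy is -12.0 kcal/mol in the cyclopropyl member's case and -7.4 kcal/mol in the hydrogen member's: the cyclopropyl member is lower in reaction energy by 4.6 kcal/mol.

Subtracting the cyclopropyl member's reaction energy from the hydrogen member's gives the energy of a formal exchange: the hydrogen member's reaction forwards, the cyclopropyl member's backwards.

Putting B3LYP-D3(BJ)/def2-TZVP in place of B3LYP-D3(BJ)/def2-SVP shifts the cyclopropyl member's reaction energy by +0.9 kcal/mol and the hydrogen member's by +2.1 kcal/mol: the difference goes from +3.4 kcal/mol to +4.6 kcal/mol, a change of 1.2 kcal/mol.

The count for this class covers 170 pairs built from 149 reactions: the median shift of a reaction energy is 1.3 kcal/mol in size, the median change of a difference 0.6 kcal/mol; eight in ten differences change by 1.3 kcal/mol or less; for the 108 pairs that can be ranked at B3LYP-D3(BJ)/def2-SVP, the ranking at B3LYP-D3(BJ)/def2-TZVP is the same in 97, reversed in none and too close to call in 11; that count includes this pair.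

If the pair is a new one of this class, take the difference at B3LYP-D3(BJ)/def2-TZVP to be its value at B3LYP-D3(BJ)/def2-SVP: within 1.3 kcal/mol of that value eight times out of ten; the ranking is kept in 97 of 108 ranked pairs; the 0.6 kcal/mol of a difference compares with 1.3 kcal/mol for a reaction energy on its own: at least double; what is measured is the change of level, not the error of either level.

The rule, applied to this pair, misses by 1.2 kcal/mol, within the 1.3 kcal/mol allowed; the ranking is the same both times: the cyclopropyl member lies lower at B3LYP-D3(BJ)/def2-SVP and at B3LYP-D3(BJ)/def2-TZVP.

How often such an estimate holds was counted on some computed cases of the class; for further cases it may hold less often.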